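`c1ccc([C:7]#[N+:9][S-:4])cc1.CCS[CH:6]=[CH2:3]`

Two bonds have to be made, C7-C6 and S4-C3, in `c1ccc([C:7]#[N+:9][S-:4])cc1.CCS[CH:6]=[CH2:3]>>CCS[C@H:6]1[C:7](c2ccccc2)=[N:9][S:4][CH2:3]1`. Nothing drawn in this step breaks outright, yet the drawing changes elsewhere as well. C6-C3 drops to a single bond. C7-N9 is drawn triple on the left and double on the right. S4 starts with a formal negative charge and N9 with a formal positive one, and both are neutral in the product. The new ring has five atoms, with the phenyl group on C7 and the ethylsulfanyl group on C6.

The step drawn here, read from left to right, is a 1,3-dipolar cycloaddition of a nitrile sulfide to an alkene.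

What has to be known before a figure for the barrier means anything? Which kind of energy is meant? From which zero is it counted? Which level and which medium stand behind it? Those choices have to be fixed in advance: what follows is electronic energy at ωB97M-V/def2-TZVP on geometries from B3LYP-D3(BJ)/def2-SVP in the gas phase, with each barrier counted from the separated molecules, wherever nothing else is named. On those terms, the saddle point of this step carries a barrier of 11.3 kcal/mol at ωB97M-V/def2-TZVP//B3LYP-D3(BJ)/def2-SVP in the gas phase, in electronic energy, above the separated molecules.

Does that figure belong to the saddle point alone, or does it move with the method applied to it? And how far does it move if the structures stay untouched?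

Level after level on the same structures (the saddle point and the minima on both sides, from B3LYP-D3(BJ)/def2-SVP), the barrier in electronic energy above the separated molecules in the gas phase reads 5.9 kcal/mol at B3LYP-D3(BJ)/def2-SVP, 11.6 kcal/mol at M06-2X/6-311+G(d,p), 13.3 kcal/mol at M06-2X/def2-TZVP, 10.5 kcal/mol at ωB97X-D/def2-SVP and 11.3 kcal/mol at ωB97M-V/def2-TZVP.

Each entry can now be set against the level that supplied the geometries. Take the first pairing: in electronic energy in the gas phase, the change from B3LYP-D3(BJ)/def2-SVP to M06-2X/6-311+G(d,p)//B3LYP-D3(BJ)/def2-SVP raises the barrier, counted from the separated molecules, by 5.7 kcal/mol. The second pairing keeps the same functional family with another basis: in electronic energy in the gas phase, the change from B3LYP-D3(BJ)/def2-SVP to M06-2X/def2-TZVP//B3LYP-D3(BJ)/def2-SVP raises the barrier, counted from the separated molecules, by 7.4 kcal/mol. The third pairing brings in a different functional: in electronic energy in the gas phase, the change from B3LYP-D3(BJ)/def2-SVP to ωB97X-D/def2-SVP//B3LYP-D3(BJ)/def2-SVP raises the barrier, counted from the separated molecules, by 4.6 kcal/mol.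

Where does the step lead once the saddle point is passed? And does that answer depend on the level too?

The path ends with a -35.4 kcal/mol reaction energy at B3LYP-D3(BJ)/def2-SVP in the gas phase, in electronic energy, between the minima at the two ends of the path. The calculation also reports a -44.0 kcal/mol reaction energy at ωB97M-V/def2-TZVP//B3LYP-D3(BJ)/def2-SVP in the gas phase, in electronic energy, between the minima at the two ends of the path.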